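`COC(=O)[C:7](/[CH:9]=[CH:1]/c1c(F)c(F)c(F)c(F)c1F)=[N+:5]=[N-:4]`

Bonds to keep track of here: C1-N4, C1-C9, C9-C7 and N5-N4, in this reaction: `COC(=O)[C:7](/[CH:9]=[CH:1]/c1c(F)c(F)c(F)c(F)c1F)=[N+:5]=[N-:4]>>COC(=O)[C:7]1=[CH:9][C@@H:1](c2c(F)c(F)c(F)c(F)c2F)[N:4]=[N:5]1`.

As drawn, from left to right, this step is a 1,5-electrocyclisation of a vinyldiazo compound to a 3H-pyrazole.

Note to self: walk the reactant atom by atom. C7 is the diazo carbon. It carries the chain N5 then N4, with the positive formal charge on N5 and the negative one on the terminal N4. C7 has two other substituents. One is the methyl ester, bonded to C7 through its carbonyl carbon. The other is C9, which bears one hydrogen and is doubly bonded to C1. C1 also bears one hydrogen, plus a pentafluorophenyl ring, with fluorine on all five free positions of that ring. The double bond between C9 and C1 is drawn trans, with C7 and the aryl ring on opposite sides.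

Now the changes, one bond at a time. C1-N4 forms. It is the one new bond of the step, and it joins the terminal nitrogen to the carbon that holds the aryl ring. C1-C9 drops to a single bond. C9-C7 rises to a double bond. C7-N5 drops to a single bond. N5-N4 is drawn as a double bond on both sides of the arrow, so the drawing gives it no change.

The product is a five-membered ring. Going round it: C7, C9, C1, N4, N5, and back to C7. Both formal charges are gone in this structure.

Substituents at the reacting atoms, as drawn: the ester stays on C7, outside the ring, and the pentafluorophenyl ring stays on C1, the atom where the new bond forms. C9, bonded to both of those carbons, keeps its single hydrogen. N4 and N5 carry no substituents at all. In the product C1 has four single bonds, to hydrogen, the aryl ring, C9 and N4, and it is drawn with a defined configuration.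

At B3LYP-D3(BJ)/def2-SVP in the gas phase: electronic energies, counted from the minimum at the reactant end of the path; a bond's progress is the share made of its change in Wiberg bond order between the path's two ends.

The step has a barrier of 27.8 kcal/mol and a reaction energy of +8.6 kcal/mol.

The saddle point has C1-N4 at 2.15 Å (bond order 0.43).

There the forming bond has come 41% of its way; in its class, 58 steps computed alike, the median is 41% and eight of ten lie between 38% and 43%: this step lies inside that span.

These steps split at their median reaction energy, -2.4 kcal/mol: the half with the lower reaction energies has its saddle points at a median of 40%, the other half at 42%: in this class the bonds have come less far at the saddle points of the steps with the lower reaction energies; this step is of the half with the higher reaction energies.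

Its class beside two others computed alike, in the order of their median reaction energies; each gives that median and the median of how far the bonds have come at the saddle points: a 1,3-dipolar cycloaddition of a nitrile imine to an alkyne, 149 steps: -107.9 kcal/mol, 15%; a propargyl Claisen-type [3,3]-sigmatropic rearrangement to an allene, 120 steps: -24.9 kcal/mol, 38%; this step's class, 58 steps: -2.4 kcal/mol, 41%.

In this step's class the bonds have come within 3 points of the class's median in eight of ten or more of the steps: so much to allow for on a next step of the class; less far the lower that next step's reaction energy. This step's reaction energy is better taken from ωB97M-V/def2-TZVP, which on the same geometries gives -1.3 kcal/mol. At ωB97M-V/def2-TZVP the median reaction energy for this step's class would be about -9 kcal/mol in place of -2.4 kcal/mol.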